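The bond to break in `C[C:8]1(C)[O:5][CH:9]=[C:3]1Br>>C[C:8](C)=[C:3](Br)[CH:9]=[O:5]` is O5-C8, the link between the ring oxygen and the carbon with the two methyl groups; its loss opens the ring, and no pair of atoms that was apart gets joined. The reactant is a neutral four-membered ring of one oxygen and three carbons. C8 is the saturated ring carbon: it bears both methyl groups and has C3 as its ring neighbour on the side away from the oxygen. C9 bears one hydrogen and is joined to O5 by a single bond and to C3 by a double bond. C3 bears the bromine. Along the open chain, O5-C9 rises to a double bond, C3-C8 rises to a double bond, and C9-C3 drops to a single bond. What is new in the product: O5 is a terminal carbonyl oxygen, C9 is an aldehyde carbon, and C8 is an alkene carbon.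

We have computed 58 reactions of this reaction's class ourselves and counted them into a card (a summary in numbers, counted over reactions of one class); as drawn, each of them is a four-electron ring opening of a 2H-oxete; these reactions all start from 2H-oxete, 3-methyl-2H-oxete, or a 2,2-dimethyl-2H-oxete with a group at position 3. Measured from the minimum at the reactant end of the path, every barrier here is an electronic energy at ωB97M-V/def2-TZVP//B3LYP-D3(BJ)/def2-SVP in the gas phase. The barriers on the card centre on a median of 27.9 kcal/mol and, for eight of ten, stay between 25.6 kcal/mol and 30.1 kcal/mol. Tried on its own members, each left out in turn, the median of the others misses the calculated barrier by 1.4 kcal/mol on the mean; 76% of these estimates lie within two kcal/mol. This reaction's own estimate, made without it, is 27.9 kcal/mol. Computed, this reaction's barrier comes to 28.0 kcal/mol. The range of eight in ten of the card's barriers has this one inside it. By 0.1 kcal/mol the estimate is too low: a miss smaller than the card's mean error, 1.4 kcal/mol. At the saddle point, for O5-C8 the card's middle eight tenths run from 2.06 Å to 2.12 Å, the card's estimate is 2.09 Å, the calculated length 2.08 Å.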